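Question: for the ring closure `O[CH:2]=[O:6].C[C:7](N)=[CH2:9]>>C[C@:7]1(N)[O:6][C@H:2](O)[CH2:9]1`, how high is the barrier, where on the path does the transition state lie, and in what sequence do the bonds change?

Start with the groups on the reacting atoms. In `O[CH:2]=[O:6]`, C2 carries one hydrogen and a hydroxyl group and is double-bonded to O6. In `C[C:7](N)=[CH2:9]`, C7 carries a methyl group and an amino group and is double-bonded to C9, a methylene end. The product `C[C@:7]1(N)[O:6][C@H:2](O)[CH2:9]1` is a ring of four atoms, C7, O6, C2 and C9. Two new bonds are needed: C9-C2 forms and C7-O6 forms. C7-C9 drops to a single bond, and C2-O6 drops to a single bond. The reacting atoms form a ring of four atoms at the transition state.

What would one expect from these structures alone? The forecaster reasoned that the amino group on C7 pushes electron density onto C9. It reasoned that C2 is the electrophilic carbon of the carbonyl group. The forecaster concluded that C9 would attack C2 and that positive charge would then build on C7 and negative charge on O6. These two charged ends were expected to collapse onto each other afterwards, so the forecaster pictured a path through one saddle point that would run in two stages. The forecaster argued that the donor on C7 would open a polar route, so the barrier should stay moderate. It thought that the reaction would release only a limited amount of energy, so the transition state should sit midway.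

Now follow the path from the reactant end. On conventions, bond orders are Wiberg bond orders in the IAO basis and charges are IAO charges, and what follows is electronic energy at B3LYP-D3(BJ)/def2-SVP in the gas phase wherever nothing else is named, with each barrier counted from the complex of the two partners. Look at the two distances across the ring at the start of the stretch: 2% into the stretch of the path in which the bonds change, the electronic energy at B3LYP-D3(BJ)/def2-SVP in the gas phase stands at 14.4 kcal/mol above the complex of the two partners; C9-C2 is 2.41 Å long (bond order 0.10), C7-O6 is 2.73 Å long (0.01). What to watch next is where each of the two new bonds stands at the top of the climb. There, at the transition state, C9-C2 is further along than C7-O6. As for its place on the path, the transition state comes at 53% of the stretch of the path in which the bonds change. On that location, the blind forecast that the transition state would be central holds: judged by how far the bond changes have come, the transition state is central.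

How high is the top? The calculation gives a barrier of 43.2 kcal/mol in electronic energy above the complex of the two partners at B3LYP-D3(BJ)/def2-SVP in the gas phase. A single-point energy on the same geometry gives a barrier of 39.9 kcal/mol in electronic energy above the complex of the two partners at ωB97M-V/def2-TZVP//B3LYP-D3(BJ)/def2-SVP in the gas phase. On the height, the blind forecast of 25.0 kcal/mol for the barrier in electronic energy above the complex of the two partners at B3LYP-D3(BJ)/def2-SVP in the gas phase came out 18.2 kcal/mol too low.

Beyond the top, the contact to watch is the one between carbon and oxygen. At the product end of the stretch, 99% into the stretch of the path in which the bonds change, the electronic energy at B3LYP-D3(BJ)/def2-SVP in the gas phase stands at 19.0 kcal/mol above the complex of the two partners; C9-C2 is 1.53 Å long (bond order 0.97), C7-O6 is 1.63 Å long (0.76).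

The sequence can be read from the midpoints of the two changes: C9-C2 reaches half of its change at 37% of the stretch of the path in which the bonds change, whereas C7-O6 reaches half of its change at 71% of that stretch. On the sequence, the blind forecast that C9-C2 would change before C7-O6 along the path holds: along the path C7-O6 lags behind C9-C2. On the shape of the path, the forecast that the path would run in two stages does not hold: along the path the bonds change in one stage.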